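Let us begin with what you can read straight off the drawing of `C[C:3](N)([OH:9])[CH:5](O)[CH:7]=[O:2]`. C3 carries four different things: a methyl group, an amino group, the hydroxyl oxygen O9 with its hydrogen H9, and the neighbouring carbon C5. C5 in turn bears a hydroxyl group of its own and is joined to the aldehyde carbon C7, whose carbonyl oxygen is O2. Now look at the products, `C[C:3](N)=[O:9]` and `O/[CH:5]=[CH:7]\[OH:2]`. What has to happen to get there? The bond C3-C5 breaks, and the molecule comes apart into two fragments. The bond O9-H9 breaks, and the bond O2-H9 forms, so the hydrogen changes its oxygen. In the drawing C3-O9 rises to a double bond, C5-C7 rises to a double bond, and C7-O2 drops to a single bond. Count the atoms involved, going round: C3, C5, C7, O2, H9, O9. That makes a ring of six reacting atoms at the transition state.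

So here are the questions for you. Where along the path does the transition state lie? How high is it? And how do the carbon-carbon cleavage and the hydrogen transfer stand in sequence?

Two conventions are needed for what comes now. For the energies, the level is B3LYP-D3(BJ)/def2-SVP in the gas phase and the energies are given in electronic energy, unless something else is named; a barrier is counted from the minimum at the reactant end of the path. For the bonds, the bond orders are of Wiberg's kind, in the IAO basis and the charges are IAO charges.

Walk along the path from the reactant end, and keep your eye on three things: the distance from C3 to C5, and the two distances from H9 to its oxygens. The calculation finds that at 27% of the stretch of the path in which the bonds change the electronic energy at B3LYP-D3(BJ)/def2-SVP in the gas phase is 15.1 kcal/mol above the minimum at the reactant end of the path, with O2-H9 at 1.78 Å (bond order 0.08), O9-H9 at 0.98 Å (0.78), C3-C5 at 1.90 Å (0.62).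

Where is the top? According to the calculation, the transition state comes at 52% of the stretch of the path in which the bonds change. How high is it? The calculation gives a barrier of 18.6 kcal/mol in electronic energy above the minimum at the reactant end of the path at B3LYP-D3(BJ)/def2-SVP in the gas phase. Right beside it belongs the second value, a barrier of 26.9 kcal/mol in electronic energy above the minimum at the reactant end of the path at ωB97M-V/def2-TZVP//B3LYP-D3(BJ)/def2-SVP in the gas phase.

Now go beyond the top, toward the product end, and look at the same three distances again. Ask yourself in particular which oxygen H9 sits closer to there. The calculation finds that at 75% of the stretch of the path in which the bonds change the electronic energy at B3LYP-D3(BJ)/def2-SVP in the gas phase is 9.1 kcal/mol above the minimum at the reactant end of the path, with O2-H9 at 1.08 Å (bond order 0.59), O9-H9 at 1.35 Å (0.28), C3-C5 at 2.47 Å (0.09).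

That leaves the question of sequence, hydrogen transfer against carbon-carbon cleavage. For the new bond to hydrogen the calculation finds that along the path O2-H9 lags behind C3-C5. For the old bond to hydrogen it finds likewise that along the path O9-H9 lags behind C3-C5.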